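`C[CH:5]([N:7]=O)[CH:9](O)[CH2:8]O`

Four atoms, C5, N7, C8 and C9, form the ring at the saddle point in which every bond change of this step takes place. The reactant `C[CH:5]([N:7]=O)[CH:9](O)[CH2:8]O` carries the nitroso group on C5 through N7; C5 is joined to C9, which bears a hydroxyl group, and C9 is joined to the hydroxymethyl carbon C8. The whole step reads `C[CH:5]([N:7]=O)[CH:9](O)[CH2:8]O>>C/[CH:5]=[CH:9]/O.O=[N:7][CH2:8]O`. As drawn, C5-N7 breaks and C9-C8 breaks, while C8-N7 forms, so the nitroso nitrogen passes from one carbon to another and takes the hydroxymethyl group with it. What stays is the pair C5 and C9, and C9-C5 rises to a double bond. The products are the enol `C/C=C/O` and the nitroso alcohol `O=NCO`.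

A chain is thus cut into two molecules through a ring of four reacting atoms at the transition state. How high is the barrier of such an exchange, and what does the reaction energy come to? And how does each number depend on the level chosen, when the saddle point and the minima on both sides are kept as they were optimised? For the convention of what is quoted below, the level is B3LYP-D3(BJ)/def2-SVP in the gas phase and the energies are given in electronic energy, unless something else is named; a barrier is counted from the minimum at the reactant end of the path.

The optimised structures yield a barrier in electronic energy above the minimum at the reactant end of the path at B3LYP-D3(BJ)/def2-SVP in the gas phase that comes to 56.1 kcal/mol. Between the ends of the path lies a reaction energy of 15.7 kcal/mol in electronic energy between the minima at the two ends of the path at B3LYP-D3(BJ)/def2-SVP in the gas phase.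

The next level to consider is the one that differs by the dispersion term alone. A single point there gives a barrier in electronic energy above the minimum at the reactant end of the path at B3LYP/def2-SVP//B3LYP-D3(BJ)/def2-SVP in the gas phase that comes to 56.6 kcal/mol. As for the correction itself, at B3LYP-D3(BJ)/def2-SVP, in electronic energy, the D3(BJ) dispersion term moves the barrier, counted from the minimum at the reactant end of the path, by 0.5 kcal/mol, which counts as about the same. For the products against the reactant, the calculation finds a reaction energy of 14.3 kcal/mol in electronic energy between the minima at the two ends of the path at B3LYP/def2-SVP//B3LYP-D3(BJ)/def2-SVP in the gas phase.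

The remaining level changes both the density functional and the basis set. Here the computed result is a barrier in electronic energy above the minimum at the reactant end of the path at M06-2X/def2-TZVP//B3LYP-D3(BJ)/def2-SVP in the gas phase that comes to 67.3 kcal/mol. The accompanying value for the two ends of the path is a reaction energy of 18.9 kcal/mol in electronic energy between the minima at the two ends of the path at M06-2X/def2-TZVP//B3LYP-D3(BJ)/def2-SVP in the gas phase. What this case shows is limited to three levels and one saddle point: set against B3LYP-D3(BJ)/def2-SVP, M06-2X/def2-TZVP//B3LYP-D3(BJ)/def2-SVP raises the barrier, counted from the minimum at the reactant end of the path, by 11.2 kcal/mol, both in electronic energy in the gas phase.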